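`Cl/[CH:7]=[CH:2]/[CH:4]=[CH2:9].O=C1OC[CH:8]=[CH:3]1`

Let us start with the bonds. Two new bonds have to be made: C9-C3 forms and C7-C8 forms. No bond is broken outright. Look at the diene `Cl/[CH:7]=[CH:2]/[CH:4]=[CH2:9]`: C9-C4 drops to a single bond, C2-C7 drops to a single bond, and between them C4-C2 rises to a double bond. In the lactone `O=C1OC[CH:8]=[CH:3]1`, C3-C8 drops to a single bond. You can read all of this off the product `O=C1OC[C@H:8]2[C@@H:7](Cl)[CH:2]=[CH:4][CH2:9][C@@H:3]12`, where the chlorine still sits on C7 and C3 still sits next to the carbonyl carbon.

What does the saddle point look like? The reacting atoms form a ring of six atoms there, and the approach is endo. The saddle point and the minima on both sides were optimised at B3LYP-D3(BJ)/def2-SVP in the gas phase; every other level is a single point on those geometries.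

Now you have the questions that matter today. How high is the barrier at the level that found the geometries? What do the two other levels give for the same saddle point? And how many kilocalories lie between one answer and another?

A convention comes before any energy: what follows is electronic energy at B3LYP-D3(BJ)/def2-SVP in the gas phase wherever nothing else is named, with each barrier counted from the separated molecules.

At the geometry's own level the calculation gives a barrier in electronic energy above the separated molecules at B3LYP-D3(BJ)/def2-SVP in the gas phase that comes to 12.1 kcal/mol. Take the other levels by name, one after another. You then find a barrier in electronic energy above the separated molecules at M06-2X/def2-TZVP//B3LYP-D3(BJ)/def2-SVP in the gas phase that comes to 18.3 kcal/mol. The third answer is a barrier in electronic energy above the separated molecules at PBE0-D3(BJ)/def2-TZVP//B3LYP-D3(BJ)/def2-SVP in the gas phase that comes to 14.5 kcal/mol.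

What about the reaction energies? The starting level has a reaction energy of -43.0 kcal/mol in electronic energy between the separate, relaxed molecules of the two sides at B3LYP-D3(BJ)/def2-SVP in the gas phase. Next to it stands a reaction energy of -39.2 kcal/mol in electronic energy between the separate, relaxed molecules of the two sides at M06-2X/def2-TZVP//B3LYP-D3(BJ)/def2-SVP in the gas phase. The last of the three is a reaction energy of -43.4 kcal/mol in electronic energy between the separate, relaxed molecules of the two sides at PBE0-D3(BJ)/def2-TZVP//B3LYP-D3(BJ)/def2-SVP in the gas phase.

Now the shifts of the barrier against the geometry's own level, in the same order. In electronic energy in the gas phase, the change from B3LYP-D3(BJ)/def2-SVP to M06-2X/def2-TZVP//B3LYP-D3(BJ)/def2-SVP raises the barrier, counted from the separated molecules, by 6.2 kcal/mol. In electronic energy in the gas phase, the change from B3LYP-D3(BJ)/def2-SVP to PBE0-D3(BJ)/def2-TZVP//B3LYP-D3(BJ)/def2-SVP raises the barrier, counted from the separated molecules, by 2.4 kcal/mol.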